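Start at the reactant end of the path, with the two molecules on the left of the arrow: `N#CC[N:3]=[N+:6]=[N-:8].C[C:5]#[C:9]c1ccc(Br)cc1>>C[c:5]1[n:8][n:6][n:3](CC#N)[c:9]1-c1ccc(Br)cc1`. As drawn, from left to right, this step is a 1,3-dipolar cycloaddition of an azide to an alkyne. In the azide `N#CC[N:3]=[N+:6]=[N-:8]`, N3 carries the methylene group that bears the cyano group, N6 stands in the middle of the three-nitrogen chain, and N8 is the terminal nitrogen. In the alkyne `C[C:5]#[C:9]c1ccc(Br)cc1`, C5 carries the methyl group, C9 carries the bromophenyl ring, and a triple bond joins these two carbons. On the left of the arrow, N3 has no bond to C9 and N8 has no bond to C5. On the right, both bonds are drawn: N3-C9 forms and N8-C5 forms, each joining an azide nitrogen to an alkyne carbon. N3, the nitrogen with the substituent, goes to C9, the carbon with the ring; N8, the nitrogen with no substituent, goes to C5, the carbon with the methyl group. The drawn product `Cc1nnn(CC#N)c1-c1ccc(Br)cc1` holds a five-membered ring, with the methyl group and the bromophenyl ring on neighbouring ring carbons. All three nitrogens of the azide chain stand in that ring.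

What remains open is what the path between these structures looks like, and for that the numbers need their terms. Here the level is B3LYP-D3(BJ)/def2-SVP in the gas phase, energies are told in electronic energy and a barrier is measured from the complex of the two partners, save where something else is named. Bond orders are Wiberg bond orders in the IAO basis.

Where on the path does the transition state lie? The transition state lies at 28% of the stretch of the path in which the bonds change. At that saddle point, the atoms to look at are N3 with C9 and N8 with C5: the point at 28% of the stretch of the path in which the bonds change has an electronic energy at B3LYP-D3(BJ)/def2-SVP in the gas phase of 21.5 kcal/mol above the complex of the two partners, with 2.25 Å for N3-C9 (bond order 0.24), 2.14 Å for N8-C5 (0.32). How high is the barrier? The calculation gives a 21.5 kcal/mol barrier above the complex of the two partners, in electronic energy at B3LYP-D3(BJ)/def2-SVP in the gas phase. Beside it stands a 25.2 kcal/mol barrier above the complex of the two partners, in electronic energy at ωB97M-V/def2-TZVP//B3LYP-D3(BJ)/def2-SVP in the gas phase.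

How far have the two forming bonds come at that saddle point? At the transition state the two forming bonds stand, on average, at 22% of their change in bond order; under 40% counts as early and over 60% as late, so it is early; the per cent of the stretch measures something else, the place on the way. Along the path the bonds change in one stage.

Beyond the saddle point, the atoms to read are again N3 with C9 and N8 with C5: the point at 96% of the stretch of the path in which the bonds change has an electronic energy at B3LYP-D3(BJ)/def2-SVP in the gas phase of 44.7 kcal/mol below the complex of the two partners, with 1.47 Å for N3-C9 (bond order 1.11), 1.40 Å for N8-C5 (1.24). The path goes on beyond the point at 96% of that stretch: the energy there is still 18.4 kcal/mol above the minimum at the product end of the path. The reaction as a whole comes to a reaction energy of -63.1 kcal/mol between the minima at the two ends of the path, in electronic energy at B3LYP-D3(BJ)/def2-SVP in the gas phase.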